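Start with what sits where. The azide `C=CC[N:1]=[N+:3]=[N-:9]` carries its allyl group on N1, N3 stands in the middle of the chain, and N9 at the far end carries no substituent at all. The alkyne `Fc1cccc([C:4]#[CH:7])c1` has the fluorophenyl ring, with its fluorine meta to the alkyne, on C4, and C7 carries a hydrogen and nothing else. So the azide offers two ends, N1 and N9, and the triple bond offers two ends, C4 and C7. Each end of the one can meet either end of the other, and that is the whole fork.

One pairing is drawn as `C=CC[N:1]=[N+:3]=[N-:9].Fc1cccc([C:4]#[CH:7])c1>>C=CC[n:1]1[n:3][n:9][c:4](-c2cccc(F)c2)[cH:7]1`. Here N1-C7 and N9-C4 form. The product `C=CCn1cc(-c2cccc(F)c2)nn1` has the substituted carbon at the terminal nitrogen, with the fluorophenyl ring on the atom away from the allyl-bearing nitrogen. The other pairing is `C=CC[N:1]=[N+:3]=[N-:9].Fc1cccc([C:4]#[CH:7])c1>>C=CC[n:1]1[n:3][n:9][cH:7][c:4]1-c1cccc(F)c1`. Here N1-C4 and N9-C7 form. The product `C=CC[n:1]1[n:3][n:9][cH:7][c:4]1-c1cccc(F)c1` has the substituted carbon at the substituted nitrogen, with the fluorophenyl ring on the atom right beside the one with the allyl group. Note to self: tell the two apart by asking which nitrogen ends up on C4. Either way two bonds form and a five-membered ring closes from the three nitrogens and the two alkyne carbons. N3 takes part in neither new bond. The allyl double bond and the fluorine stay untouched in both products. The two products are built from identical atoms, so they are isomers.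

From the structures, the forecaster mistook N9 for the more nucleophilic end of the azide, which is in fact the substituted nitrogen, N1. It expected C7 to be the more electrophilic end of the alkyne, with the fluorophenyl ring polarising the triple bond. The forecaster reasoned that this supposed orbital match would favour N9-C7, the pairing with the substituted carbon at the substituted nitrogen. The forecaster argued that the same pairing would bring the aryl ring up beside the allyl group, which would work against it. The forecaster judged that the two effects would roughly cancel. The forecaster expected that the barriers would be essentially equal, and it guessed a figure for the gap.

The level here is ωB97M-V/def2-TZVP//B3LYP-D3(BJ)/def2-SVP in the gas phase and the kind of energy electronic energy, save where another is named; a barrier is measured from the separated molecules. Now the barriers. The blind forecast that the two barriers would come out about the same does not hold: the barrier in electronic energy above the separated molecules at ωB97M-V/def2-TZVP//B3LYP-D3(BJ)/def2-SVP in the gas phase on the substituted carbon at substituted nitrogen path, 18.1 kcal/mol, is lower than that on the substituted carbon at terminal nitrogen path, 20.0 kcal/mol. On the size of the gap, the blind forecast of 0.5 kcal/mol for the gap between the two barriers in electronic energy above the separated molecules at ωB97M-V/def2-TZVP//B3LYP-D3(BJ)/def2-SVP in the gas phase came out 1.4 kcal/mol too small.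

What do the two saddle points look like? By bond order is meant the Wiberg bond order in the IAO basis, at B3LYP-D3(BJ)/def2-SVP. The distances to watch are the two new bonds of each pairing. Take the pairing that joins N9 to C4, where the reacting atoms form a ring of five atoms at the transition state. N1-C7 at the transition state of the substituted carbon at terminal nitrogen path, 2.14 Å, is shorter than N9-C4, 2.27 Å. In terms of progress, N1-C7 and N9-C4 are about equally far along at the transition state of the substituted carbon at terminal nitrogen path.

The other pairing also has a ring of five atoms at its transition state. N9-C7 at the transition state of the substituted carbon at substituted nitrogen path, 2.13 Å, is shorter than N1-C4, 2.22 Å. Here too, at the transition state of the substituted carbon at substituted nitrogen path, N9-C7 and N1-C4 are about equally far along.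

And where do the saddle points sit along the way from azide and alkyne to the ring? The transition state is early in both paths. The two paths are about the same in the mean share of their change in bond order that the two forming bonds have made and the synchronicity, all at the transition state.

Now the two paths side by side on energy. The barrier in electronic energy above the separated molecules at ωB97M-V/def2-TZVP//B3LYP-D3(BJ)/def2-SVP in the gas phase of the substituted carbon at substituted nitrogen path lies 1.9 kcal/mol below that of the substituted carbon at terminal nitrogen path. The substituted carbon at substituted nitrogen path is favoured over the substituted carbon at terminal nitrogen path, of the paths computed.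

The two isomeric triazoles still need an entry in these notes. The one with the fluorophenyl ring away from the allyl group has a reaction energy of -76.1 kcal/mol in electronic energy between the separate, relaxed molecules of the two sides at ωB97M-V/def2-TZVP//B3LYP-D3(BJ)/def2-SVP in the gas phase on the substituted carbon at terminal nitrogen path. The one with the ring beside the allyl group has a reaction energy of -75.1 kcal/mol in electronic energy between the separate, relaxed molecules of the two sides at ωB97M-V/def2-TZVP//B3LYP-D3(BJ)/def2-SVP in the gas phase on the substituted carbon at substituted nitrogen path.

One more pair of barriers belongs here, for comparing with the pair above when I come back to this. The barrier in electronic energy above the separated molecules at B3LYP-D3(BJ)/def2-SVP in the gas phase on the substituted carbon at terminal nitrogen path, 14.1 kcal/mol, is higher than that on the substituted carbon at substituted nitrogen path, 12.1 kcal/mol.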